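Question: for the step `C[CH:5]([OH:2])/[C:6](N)=[C:8](/C)O>>C/[CH:5]=[C:6](\N)[C:8](C)(O)[OH:2]`, what does a forecast made from the structures alone say about the transition state and the barrier, and what does the calculation give?

On seeing the structures, the forecaster thought of a hydroxyl group shifting from one terminus of a three-carbon allylic unit to the other. The drawn structures show what has to change. In the reactant `C/[C:8](O)=[C:6](\N)[CH:5](C)[OH:2]` the hydroxyl oxygen O2 is bonded to C5, and C6, which bears the amino group, is doubly bonded to C8, which bears a methyl group and a second hydroxyl group. In the product `C/[CH:5]=[C:6](\N)[C:8](C)(O)[OH:2]` O2 is bonded to C8. C5-O2 breaks and C8-O2 forms. C5-C6 rises to a double bond, and C6-C8 drops to a single bond. The reacting atoms O2, C5, C6 and C8 form a ring of four atoms at the transition state.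

The forecaster reasoned that a single migrating atom could not bond well to both termini at once, so the shift should be intrinsically costly. It thought that the amino group and the hydroxyl group would stabilise positive charge on the allylic unit as the carbon-oxygen bond loosens (probably mistakenly in the case of the amino group, which sits on the middle carbon, where an allyl cation carries little of its charge), and it pictured a cation paired with a hydroxide between the termini. The forecaster argued that such charge separation would be expensive without a surrounding medium, so the barrier was expected to stay high despite that help. The forecaster judged the two sides to be about equally stable, so it expected a central transition state. Both carbon-oxygen contacts should then be stretched and roughly equal, and the forming one was expected to be slightly the longer.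

Now the geometry of the saddle point. The calculation gives 2.29 Å for C5-O2 and 2.38 Å for C8-O2 at the transition state. For what follows, by bond order is meant the Wiberg bond order in the IAO basis, by charge the IAO charge, at B3LYP-D3(BJ)/def2-SVP on the data set's geometries. The calculation gives a bond order of 0.33 for C5-O2 at the transition state and a bond order of 0.26 for C8-O2. On how much each has changed: C5-O2 has made 67% of its change in bond order, and C8-O2 has made 26% of its change in bond order. On average the two forming and breaking bonds stand at 46% of their change in bond order. In the carbon frame the calculation gives a bond order of 1.42 for C5-C6 and a bond order of 1.32 for C6-C8. The charges that the calculation gives are -0.83 e on O2, 0.02 e on C5 and 0.33 e on C8.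

The energies come next, and their convention is this: unless something else is named, an energy here is an electronic energy at B3LYP-D3/TZVP in the gas phase, and a barrier is counted from the reactant as the data set optimised it on its own. Bond orders and charges are ours, at B3LYP-D3(BJ)/def2-SVP on the geometries of the RGD1 data set; the energies are that set's own, at B3LYP-D3/TZVP; the set assigned the saddle point to this reaction with a trained classifier, and it reports no path followed from it at a DFT level. The data set lists this step in the opposite direction: the side told here as the reactant is the one that it lists as the product, and the barrier told here is counted from the data set's own energies of the saddle point and of that side. For the climb the calculation gives a 56.6 kcal/mol barrier in electronic energy at B3LYP-D3/TZVP in the gas phase (above the reactant as the data set optimised it on its own). Between the two sides it gives a -9.0 kcal/mol reaction energy in electronic energy at B3LYP-D3/TZVP in the gas phase (between the molecules of the two sides, each as the data set optimised it on its own). Against the forecast that the two sides would be about equally stable, the calculation at this level puts the product lower. For the way back it gives a 65.6 kcal/mol reverse barrier in electronic energy at B3LYP-D3/TZVP in the gas phase (above the product as the data set optimised it on its own).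

The verdicts follow item by item. On the position of the saddle point: the blind forecast that the transition state would be central holds: the saddle point is central. On the breaking bond: the blind forecast of 2.05 Å for C5-O2 at the transition state came out 0.24 Å too short. On the forming bond: the forecast of 2.12 Å for C8-O2 came out 0.26 Å too short. On the height of the climb: the blind forecast of 39.0 kcal/mol for the barrier in electronic energy at B3LYP-D3/TZVP in the gas phase (above the reactant as the data set optimised it on its own) came out 17.6 kcal/mol too low.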